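The ring in which the bonds change has five atoms at the saddle point, three nitrogens from one partner and two carbons from the other, and the step as drawn is `COC(=O)[N-:5]/[N+:3](C)=[N:9]/C.c1coc([C:2]#[CH:6])c1>>COC(=O)[N:5]1[N:3](C)[N:9](C)[C:2](c2ccco2)=[CH:6]1`.

Which partner brings the three nitrogens? It is `COC(=O)[N-:5]/[N+:3](C)=[N:9]/C`, an open chain of N5, N3 and N9, with N3 in the middle. N5 bears the methoxycarbonyl group and a formal negative charge. N3 bears a methyl group and a formal positive charge. N9 bears the other methyl group and is joined to N3 by a double bond.

Which partner brings the two carbons? It is `c1coc([C:2]#[CH:6])c1`, in which a triple bond joins C2 to C6. C2 carries the furan ring, attached at the ring carbon next to the ring oxygen. C6 is the terminal carbon and carries one hydrogen.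

Which end of the chain meets which carbon? The answer stands in the product, `COC(=O)[N:5]1[N:3](C)[N:9](C)[C:2](c2ccco2)=[CH:6]1`. There N9 is bonded to C2 and N5 is bonded to C6, so the end with the methyl group meets the carbon with the furan ring, and the end with the ester group meets the terminal carbon. Two bonds form in this one step, N9-C2 and N5-C6.

What becomes of the bonds already present? N9-N3 drops to a single bond, and C2-C6 drops to a double bond. Atom by atom, the product as drawn reads plainly: N5 has its ester group and two ring neighbours, N3 and N9 each have a methyl group and two ring neighbours, C2 keeps the furan ring, and C6 keeps its hydrogen. The formal charges of the chain are gone from the drawn product, and the furan ring and the ester group stand unchanged.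

How high is the barrier to this ring closure, and how far does it differ from one setting to the next?

No structure was relaxed in a solvent: each number there rests on single points at the gas-phase geometries and is set against the gas phase; energies are electronic, at B3LYP-D3(BJ)/def2-SVP, the barrier counted from the complex of the two partners; 0.5 kcal/mol or less counts as about the same. The calculation finds a barrier of 14.9 kcal/mol in the gas phase. For acetonitrile, the conductor-like model raises the barrier by 1.6 kcal/mol; SMD raises it by 0.6 kcal/mol. For toluene, the conductor-like model raises the barrier by 0.8 kcal/mol; SMD lowers it by 0.4 kcal/mol: the second counts as about the same as in the gas phase. Of the two solvents in the conductor-like model, acetonitrile gives the higher barrier, by 0.8 kcal/mol.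

By charge is meant the IAO charge. The labelled atoms are the three chain nitrogens N5, N3 and N9 and the two triple-bonded carbons C2 and C6: N9-C2 and N5-C6 form, N9-N3 drops to a single bond, and C2-C6 drops to a double bond. Signs aside, the labelled atoms bear 0.26 e less charge at the transition state than at the reactant end of the path. Take 100 steps computed alike whose labelled atoms bear over 0.10 e less charge, signs aside, at the transition state: acetonitrile in the conductor-like model lowers the barrier in 31 of them, leaves it about the same in 35 and raises it in 34; this step is among the 34 with the higher barrier; in SMD acetonitrile raises this step's barrier.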